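`C/[N+:3]([O-:8])=[CH:5]/c1cccc(Cl)c1.C[C:1](C)=[S:7]`

Study notes, for later. The ring to keep in view has five members, in the order C5, N3, O8, C1, S7, and the step that closes it is this one: `C/[N+:3]([O-:8])=[CH:5]/c1cccc(Cl)c1.C[C:1](C)=[S:7]>>C[N:3]1[O:8][C:1](C)(C)[S:7][C@H:5]1c1cccc(Cl)c1`. The step drawn here, read from left to right, is a 1,3-dipolar cycloaddition of a nitrone to a thiocarbonyl group.

Left side, two molecules. One is the nitrone, an open chain of three atoms, C5, N3 and O8, with a double bond between C5 and N3, a formal plus charge on N3 and a formal minus charge on O8. N3 also bears a methyl group. C5 carries one hydrogen and a meta-chlorophenyl ring. The other molecule is the thiocarbonyl compound, with a double bond between C1 and S7 and two methyl groups on C1.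

Right side, one molecule: a saturated ring holding nitrogen, oxygen and sulfur, with both formal charges gone. Two bonds are new. C5-S7 forms, joining the carbon end of the nitrone to sulfur. O8-C1 forms, joining the oxygen end of the nitrone to the thiocarbonyl carbon. C5-N3 drops to a single bond, and S7-C1 drops to a single bond. Each of those two atom pairs stays joined; what is gone is the double bond between them. C5 is drawn with a defined configuration on the right.

Both reaction energies are differences between the separate, relaxed molecules of the two sides, product side less reactant side; the geometries, the harmonic frequencies and the energies all come from one level, B3LYP-D3(BJ)/def2-SVP in the gas phase; throughout this class two molecules become one. A correction of +2.8 kcal/mol leads from this step's reaction energy of -21.9 kcal/mol in electronic energy to -19.1 kcal/mol with zero-point energy. Zero-point energy is what vibrations hold even at absolute zero, and the correction is its change from the reactant side to the product side; one molecule made from two has more vibrations than the two had together. Taking every class together, over 30,156 computed steps in which two molecules become one, none larger than 28 non-hydrogen atoms, +4.5 kcal/mol is the median correction, and from +3.4 kcal/mol to +5.6 kcal/mol lie four in five; for a step whose class is not counted, that gives the rule by the count of molecules: electronic reaction energy plus 4.5 kcal/mol, margin 1.1 kcal/mol. That count is mostly of cycloadditions, though, and a whole class of any kind can lie outside its margin. For the 48 steps counted in this class alone the correction has a median of +3.4 kcal/mol and spans +2.8 kcal/mol to +4.0 kcal/mol in four cases of five; this step's own correction lies at the lower end of that range. The reaction energy with zero-point energy of a further step of this class is estimated as its electronic reaction energy plus 3.4 kcal/mol, the margin being 0.6 kcal/mol (how far that range reaches from its median: at least four in five of the counted steps stay within that margin); a margin here is on the correction alone, not on the reaction energy's own accuracy. The rule by the count of molecules, worked on this step, gives -17.4 kcal/mol where the calculation has -19.1 kcal/mol: 1.7 kcal/mol apart, outside that rule's margin of 1.1 kcal/mol. By the class's rule the estimate is -21.9 kcal/mol plus 3.4 kcal/mol, or -18.5 kcal/mol: a gap of 0.6 kcal/mol to the computed -19.1 kcal/mol, inside that rule's margin of 0.6 kcal/mol; on this step the class's rule is the closer of the two.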